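The forecaster thought the nitrogen-bromine bond weak the moment it saw the structures. I write the step down: `C[CH2:7][C:6](=O)[N-:1][Br:9]>>C[CH2:7][N:1]=[C:6]=O.[Br-:9]`. The step drawn here, read from left to right, is a Hofmann rearrangement of an N-haloamide anion to an isocyanate and a halide ion.

I read the left side. N1 carries the negative charge and holds Br9. C6 holds C7, N1 and the oxygen. I read the right side. C7 now sits on N1, C6 keeps its oxygen, and bromine stands alone as bromide. So C7-N1 forms. C7-C6 breaks. N1-Br9 breaks. C6-N1 rises to a double bond. That is my list, and I commit to it.

Now I go through the forecast. The forecaster reasoned that N1 would be eager to receive the migrating carbon. The forecaster judged the product a stable heterocumulene and expected a large driving force. The forecaster thought ethyl a middling migrating group. The forecaster judged the carbon-carbon bond an ordinary one. Bromide should leave well and that should lower the barrier. From these points the forecaster inferred one figure for the barrier. I set that figure aside until the energies come up.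

The forecaster pictured a bridged arrangement of three centres at the saddle point. C7 should stand roughly midway between C6 and N1. The forecaster reasoned that a strongly exothermic step would reach that point before the midpoint. The forecaster expected C7-C6 to be partly stretched and C7-N1 to be still long. The forecaster concluded that the transition state would be early.

Now the calculation. I fix my order of questions: motion, distances, electrons, energy. I want the saddle point itself. The optimised structure there has a single imaginary frequency of 476i cm-1. I split that motion over the three bonds. C7-N1 makes up 26% of the stretching of the three forming and breaking bonds in the imaginary mode, and C7-C6 makes up 34% of the stretching of the three forming and breaking bonds in the imaginary mode. N1-Br9 makes up 41% of the stretching of the three forming and breaking bonds in the imaginary mode.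

Distances next. I begin with the carbon-carbon bond. The reactant has C7-C6 measuring 1.54 Å at the reactant end of the path. The saddle point has C7-C6 measuring 1.73 Å at the transition state. The forecast of 1.95 Å for C7-C6 was 0.22 Å too long.

I go to the new bond. The product carries C7-N1 measuring 1.44 Å at the product end of the path. The saddle point carries C7-N1 measuring 2.08 Å at the transition state. The forecast of 2.10 Å for C7-N1 was 0.02 Å too long, which counts as a hit.

The bond to bromine is still open. I set N1-Br9 measuring 1.97 Å at the reactant end of the path beside N1-Br9 measuring 2.61 Å at the transition state.

Now I leave distances. By bond order is meant the Wiberg bond order in the IAO basis, by charge the IAO charge, at B3LYP-D3(BJ)/ma-def2-SVP (with p functions on hydrogen). I take the charges on the atoms that matter to the leaving group. On bromine I read -0.12 e on Br9 at the reactant end of the path and then -0.74 e on Br9 at the transition state. On nitrogen I read -0.58 e on N1 at the reactant end of the path and then -0.35 e on N1 at the transition state.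

How far has each bond come? The saddle point shows a bond order of 0.29 for C7-N1, with a bond order of 0.57 for C7-C6 and a bond order of 0.29 for N1-Br9. Beside them stands a bond order of 1.75 for C6-N1. I turn these into progress. C7-N1 has covered 28% of the way to its product bond order, and C7-C6 has covered 40% of the way to its product bond order. For the bond to bromine, N1-Br9 has covered 68% of the way to its product bond order. At the transition state, C7-N1 is less advanced than N1-Br9, and N1-Br9 is further along than C7-C6 at the transition state. Along the path N1-Br9 changes before C7-N1. On average the three forming and breaking bonds stand at 45% of their change in bond order at the transition state. The blind forecast that the transition state would be early does not hold: the saddle point is central.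

Energy is the last question. I pin down the convention. The level is ωB97M-V/def2-TZVP//B3LYP-D3(BJ)/ma-def2-SVP (with p functions on hydrogen) in a conductor-like polarizable continuum model of water and the energies are given in electronic energy, unless something else is named; a barrier is counted from the minimum at the reactant end of the path; the geometries were optimised in that medium too. The step as drawn has a reaction energy of -40.8 kcal/mol in electronic energy between the minima at the two ends of the path at ωB97M-V/def2-TZVP//B3LYP-D3(BJ)/ma-def2-SVP (with p functions on hydrogen) in a conductor-like polarizable continuum model of water. The climb comes out as a barrier of 18.2 kcal/mol in electronic energy above the minimum at the reactant end of the path at ωB97M-V/def2-TZVP//B3LYP-D3(BJ)/ma-def2-SVP (with p functions on hydrogen) in a conductor-like polarizable continuum model of water. The blind forecast of 25.0 kcal/mol for the barrier in electronic energy above the minimum at the reactant end of the path at ωB97M-V/def2-TZVP//B3LYP-D3(BJ)/ma-def2-SVP (with p functions on hydrogen) in a conductor-like polarizable continuum model of water was 6.8 kcal/mol too high.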